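What sits at the atoms that react? The left side holds the pyridazine `[cH:2]1[cH:11][cH:3][n:6][n:8][cH:4]1`, whose ring carbons C3 and C4 each carry one hydrogen and stand next to the ring nitrogens N6 and N8, and the alkene `C[C:7](C1CC1)=[CH2:9]`, whose C7 carries a methyl group and a cyclopropyl group and whose C9 is a methylene end. The right side holds one molecule, `C[C@:7]1(C2CC2)[C@H:4]2[CH:2]=[CH:11][C@H:3]([N:6]=[N:8]2)[CH2:9]1`.

The step drawn here, read from left to right, is a Diels-Alder reaction of an azine with an alkene or allene.

Which bonds are new on the product side? C3-C9 forms, and C4-C7 forms. These are two new bonds between the molecules, and no bond breaks.

What becomes of the bonds already present? In the alkene, C9-C7 drops to a single bond. In the six-membered ring, N6-N8 rises to a double bond and C2-C11 rises to a double bond, while C3-N6, N8-C4, C11-C3 and C2-C4 each drop to a single bond.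

How is the product built? C3 and C4 are its bridgeheads, linked by three two-atom bridges: N6-N8, C2-C11 and C9-C7. The carbon with the methyl and cyclopropyl groups lies on the side of C4, and the methylene carbon on the side of C3. The product is drawn with a defined configuration at C3, C4 and C7.

Geometries, harmonic frequencies and energies are all computed at B3LYP-D3(BJ)/def2-SVP in the gas phase; both reaction energies are differences between the separate, relaxed molecules of the two sides, product side less reactant side; the class is one in which two molecules become one. The electronic reaction energy of this step, -5.8 kcal/mol, becomes -1.9 kcal/mol with zero-point energy: the correction amounts to +3.9 kcal/mol. Every vibration keeps some energy even at absolute zero, its zero-point energy; two molecules end as one, so free motion has turned into further vibrations, and the product side holds more zero-point energy. Whatever the class, over 22,029 computed steps in which two molecules become one, the largest with 28 non-hydrogen atoms, the corrections have their median at +4.5 kcal/mol; +3.4 kcal/mol to +5.6 kcal/mol holds four in five; for a similar step of a class not counted here: add 4.5 kcal/mol to its electronic reaction energy; margin 1.1 kcal/mol. That margin comes from the classes counted, most of them cycloadditions, and holds less often outside them. Set apart as this class, 586 counted steps show a median correction of +4.1 kcal/mol, with +3.6 kcal/mol to +4.6 kcal/mol for four in five; the step told here stands inside that range. Knowing the class sharpens the estimate: add 4.1 kcal/mol to the electronic reaction energy of a further step to reach the one with zero-point energy, margin 0.5 kcal/mol, that range's farthest reach from its median; such a margin covers the correction alone and says nothing of how accurate either reaction energy is. Worked on this step, the rule by the count of molecules gives -1.3 kcal/mol; computed: -1.9 kcal/mol; 0.6 kcal/mol apart, inside the count's margin of 1.1 kcal/mol. Worked with the class's median, -5.8 kcal/mol plus 4.1 kcal/mol comes to -1.7 kcal/mol, 0.2 kcal/mol from the computed -1.9 kcal/mol, inside the class's margin of 0.5 kcal/mol; here the class's rule comes nearer.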